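`N#C[C:7]1=[CH:1][C@@H:11]2[CH:5]=[C:8](c3ccccc3)[C@H:2]1[CH2:10][CH2:3]2`

The bonds that have to break are C11-C3 and C2-C10, as `N#C[C:7]1=[CH:1][C@@H:11]2[CH:5]=[C:8](c3ccccc3)[C@H:2]1[CH2:10][CH2:3]2>>N#C[c:7]1[cH:2][c:8](-c2ccccc2)[cH:5][cH:11][cH:1]1.[CH2:10]=[CH2:3]` draws them; the reaction makes no bond between atoms that start apart. The step drawn here, read from left to right, is a retro-Diels-Alder loss of an alkene from a bicyclooctadiene to an arene.

What is the starting molecule? It is the bicyclic diene `N#C[C:7]1=[CH:1][C@@H:11]2[CH:5]=[C:8](c3ccccc3)[C@H:2]1[CH2:10][CH2:3]2`, with C2 and C11 as its two bridgeheads, each carrying one hydrogen. Three two-carbon bridges join them: C7 and C1 with a double bond between them, C8 and C5 with a double bond between them, and C10 and C3 with a single bond between them.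

What sits on those bridges? C7 bears the cyano group and C8 the phenyl group, and both of these carbons are bonded to C2. C1 and C5 each carry one hydrogen and are bonded to C11. C10 and C3 are methylene groups.

What leaves? The C10-C3 bridge departs as `[CH2:10]=[CH2:3]`, and C10-C3 rises to a double bond.

What stays behind? The ring of C7, C2, C8, C5, C11 and C1 becomes the arene `N#C[c:7]1[cH:1][cH:11][cH:5][c:8](-c2ccccc2)[cH:2]1`, in which C2 stands between the carbons bearing the cyano and phenyl groups. C2-C7, C8-C2, C11-C1 and C11-C5 gain double-bond character, while C7-C1 and C5-C8 cease to be localised double bonds and become bonds of the arene ring.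

Barriers are told in electronic energy, at B3LYP-D3(BJ)/def2-SVP; a solvent model enters by single points alone, on the geometries optimised in the gas phase; a barrier is counted from the reactant at its lowest located minimum. This step has a barrier of 30.0 kcal/mol in the gas phase and one of 29.6 kcal/mol in a conductor-like polarizable continuum model of acetonitrile; that makes a shift of -0.4 kcal/mol. With 158 steps of this class counted, the same change of medium shifts the barrier by -0.7 kcal/mol in the median, and by -1.2 kcal/mol to -0.1 kcal/mol in eight of ten; this step is one of the counted; it lies within that span. When a further step of the class is taken up, the estimate of the barrier in the conductor-like model of acetonitrile is the value in the gas phase less 0.7 kcal/mol; the margin on that is 0.6 kcal/mol, the farthest that the span runs from its median; such a margin leaves the continuum model's own error aside; at 0.6 kcal/mol the margin is over half of the median's 0.7 kcal/mol: the rule says which way the barrier shifts rather than how far. Carried out on this step, the rule gives 30.0 kcal/mol less 0.7 kcal/mol, that is 29.3 kcal/mol; the barrier computed in the conductor-like model of acetonitrile is 29.6 kcal/mol, and that leaves 0.3 kcal/mol, inside the margin; the barrier in the gas phase, left as it is, lies 0.4 kcal/mol from the value computed in the conductor-like model of acetonitrile.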